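Bonds to track in `c1coc(-c2ccc[n:8]c2)c1.C[C:9](=[O:1])[O:4][OH:2]>>c1coc(-c2ccc[n+:8]([O-:2])c2)c1.C[C:9]([OH:1])=[O:4]`: N8-O2 and H2-O1 form, O2-H2 and O2-O4 break. The step drawn here, read from left to right, is an oxidation of a pyridine at nitrogen to its N-oxide by a peracid. The substrate `c1c[n:8]cc(-c2ccco2)c1` is a six-membered pyridine ring with N8 as its one ring nitrogen; N8 is neutral, bonded to two ring carbons, and bears no hydrogen. A five-membered furan ring hangs on the pyridine through a single carbon-carbon bond. On the pyridine side, the attachment carbon has one ring carbon between it and N8; on the furan side, it is a carbon next to the ring oxygen. The oxidant `C[C:9](=[O:1])[O:4][OH:2]` is the peracid: C9 carries a methyl group, a double bond to O1 and a single bond to O4, and O4 continues through O2 to H2. Note the chain here: O1, C9, O4, O2, H2. O2 is the atom handed over, bonded to O4 and H2 in the peracid. In the product `[O-:2][n+:8]1cccc(-c2ccco2)c1` it stands on N8 through the new N8-O2 bond, with a formal positive charge on N8, a formal negative charge on O2, and no other bond at O2. The other product `C[C:9](=[O:4])[OH:1]` is acetic acid: the former H2 now sits on O1, C9-O1 drops to a single bond, and O4-C9 rises to a double bond. Barriers from the separated molecules, in electronic energy, in the gas phase, on geometries optimised at B3LYP-D3(BJ)/def2-SVP. 12.0 kcal/mol at B3LYP-D3(BJ)/def2-SVP, 13.5 kcal/mol at B3LYP-D3(BJ)/def2-TZVP: this step's barrier moves by +1.5 kcal/mol between the two. In its class 58 steps are computed alike, median move +1.5 kcal/mol; the middle eight tenths reach from +1.1 kcal/mol to +3.0 kcal/mol: this step lies inside that span. For a next step computed alike, put the B3LYP-D3(BJ)/def2-TZVP barrier at the B3LYP-D3(BJ)/def2-SVP barrier plus the class's median, allowance 1.5 kcal/mol: in the class itself that held for eight of ten or more of the steps. Left as they are, this step's two barriers are 1.5 kcal/mol apart; the sum comes to 13.5 kcal/mol with the median, 0.0 kcal/mol away: within the allowance. This step is one of the 58 steps counted.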